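I start with the drawing: `C[C:4]1(C)[C:7](=O)[O:2][C@H:3]1c1ncco1>>C[C:4](C)=[CH:3]c1ncco1.O=[C:7]=[O:2]`. C3 carries the oxazole ring and one hydrogen. C4 carries two methyl groups and has no hydrogen. C7 is the carbonyl carbon, with its own doubly bonded oxygen. O2 is the ring oxygen, and it links C7 to C3. The ring has four members. I walk round it: C4 to C7, C7 to O2, O2 to C3, C3 back to C4.

On the right I see two molecules. One has C3 and C4 joined by a double bond. The oxazole ring stays on C3, and the two methyl groups stay on C4. The other is carbon dioxide, built from C7, O2 and the carbonyl oxygen.

As drawn, from left to right, this step is a loss of carbon dioxide from a beta-lactone ([2+2] cycloreversion to an alkene).

Now I list the changes. C4-C7 breaks. C3-O2 breaks. C4-C3 rises to a double bond. O2-C7 rises to a double bond. Every bond of the ring is on my list. Nothing new is joined: each pair bonded on the right was already bonded on the left. C3 is a stereocentre on the left and an alkene carbon on the right.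

Which of the two breaking bonds goes first? And how high is the way over? I set down what a forecaster expected from the structures alone.

The forecaster expected a single transition state and a path in one stage. It reasoned that the polar C3-O2 bond would be cleaved with help from the oxazole ring on C3. It thought the pi system of that ring could stabilize positive or radical-like character at C3. The forecaster reasoned that O2-C7 would be primed to become a second carbonyl. It argued that stretching C3-O2 while O2-C7 shortens would cost little. C4-C7 should then break as the alkene pi bond develops. So C3-O2 should change earlier than C4-C7. The forecaster judged that considerable bond breaking would still be needed at the top, and it concluded that the transition state would be central. It expected the oxazole ring on C3 and the two methyl groups on C4 to reduce the barrier somewhat.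

Now I walk the path. Unless something else is named, an energy here is an electronic energy at B3LYP-D3(BJ)/def2-SVP in the gas phase, and a barrier is counted from the minimum at the reactant end of the path. Charges are IAO charges and bond orders are Wiberg bond orders in the IAO basis.

Where do C4-C7 and C3-O2 stand on the way up? At 51% of the stretch of the path in which the bonds change the electronic energy at B3LYP-D3(BJ)/def2-SVP in the gas phase is 32.2 kcal/mol above the minimum at the reactant end of the path, with C4-C7 at 1.68 Å (bond order 0.69), C3-O2 at 2.18 Å (0.25).

Next I want the top of the path. Where does it lie? The transition state lies at 56% of the stretch of the path in which the bonds change. The blind forecast that the transition state would be central holds: judged by how far the bond changes have come, the transition state is central.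

Do the two breaking bonds change together or one after the other? I take each bond in turn. C3-O2 is half changed at 38% of the stretch of the path in which the bonds change. C4-C7 is half changed at 63% of that stretch. At the transition state, C4-C7 is less advanced than C3-O2. On the sequence, the blind forecast that C3-O2 would change before C4-C7 along the path holds: along the path C3-O2 changes before C4-C7.

And the overall shape of the path? The forecast that the path would run in one stage holds: the path runs in one stage.

How high is the top? In the calculation I find a barrier of 32.8 kcal/mol in electronic energy above the minimum at the reactant end of the path at B3LYP-D3(BJ)/def2-SVP in the gas phase. Beside it stands a barrier of 41.7 kcal/mol in electronic energy above the minimum at the reactant end of the path at ωB97M-V/def2-TZVP//B3LYP-D3(BJ)/def2-SVP in the gas phase. As for the height, the blind forecast of 38.0 kcal/mol for the barrier in electronic energy above the minimum at the reactant end of the path at B3LYP-D3(BJ)/def2-SVP in the gas phase was 5.2 kcal/mol too high.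

Now I go past the top and look at the same two bonds again. At 96% of the stretch of the path in which the bonds change the electronic energy at B3LYP-D3(BJ)/def2-SVP in the gas phase is 4.7 kcal/mol above the minimum at the reactant end of the path, with C4-C7 at 2.21 Å (bond order 0.10), C3-O2 at 2.42 Å (0.02). At 96% of that stretch the path is not yet at its end: the energy there lies 27.8 kcal/mol above the minimum at the product end of the path. The step has a reaction energy in electronic energy between the minima at the two ends of the path at B3LYP-D3(BJ)/def2-SVP in the gas phase that comes to -23.1 kcal/mol.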